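Groups at the reacting atoms, as drawn in `C[N+:9](=[CH2:3])[N-:5]C(=O)C(F)(F)F.C[C:1](C)=[CH2:2]>>C[N:9]1[CH2:3][C:1](C)(C)[CH2:2][N:5]1C(=O)C(F)(F)F`: N9 carries a methyl group, N5 a trifluoroacetyl group, C1 two methyl groups, and C3 and C2 are each a methylene end.

As drawn, from left to right, this step is a 1,3-dipolar cycloaddition of an azomethine imine to an alkene.

Notes on the drawing. In the azomethine imine `[CH2:3]=[N+:9](C)[N-:5]C(=O)C(F)(F)F`, N9 bears the formal plus charge and a double bond to C3, and N5, bonded to N9, bears the formal minus charge. The carbonyl carbon of the trifluoroacetyl group stands directly on N5, and the trifluoromethyl group stands on that carbonyl carbon. The alkene `[CH2:2]=[C:1](C)C` has its double bond between C1 and C2. Two bonds form: C3-C1 links the methylene end of the azomethine imine to the alkene carbon with the two methyl groups, and N5-C2 links the negatively charged nitrogen to the methylene end of the alkene. C3-N9 drops to a single bond, and C1-C2 drops to a single bond too. The product `CN1CC(C)(C)CN1C(=O)C(F)(F)F` is a five-membered ring with two neighbouring nitrogens and no formal charges.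

Each barrier stands above the separated molecules; one level serves throughout, B3LYP-D3(BJ)/def2-SVP, and the energies are electronic; the geometries are those optimised in the gas phase, and a solvent model enters by single-point energies on them.

This step has a barrier of 11.2 kcal/mol in a conductor-like polarizable continuum model of acetonitrile and one of 10.7 kcal/mol in the SMD (solvation model based on density) continuum model of acetonitrile, and the shift is -0.5 kcal/mol.

Taking the 247 counted steps of the class together, the median of the shifts is -0.7 kcal/mol, and -1.2 kcal/mol to -0.4 kcal/mol is the span of eight in ten; this step is one of the counted; it lies within that span.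

With a further step of the class in view, the barrier in the conductor-like model of acetonitrile less 0.7 kcal/mol serves as the estimate of the one in the SMD model of acetonitrile, plus or minus 0.5 kcal/mol, the farthest that the span runs from its median; the margin takes up the spread of the shift: how near a continuum model comes to a real solvent is another matter; the margin of this class is larger than half of its median shift (0.5 kcal/mol against 0.7 kcal/mol): in eight of ten counted steps the barrier shifts the same way, by -1.2 kcal/mol at one end and -0.4 kcal/mol at the other.

Carried out on this step, the rule gives 11.2 kcal/mol less 0.7 kcal/mol, that is 10.5 kcal/mol; computed in the SMD model of acetonitrile, the barrier is 10.7 kcal/mol, and that leaves 0.2 kcal/mol, inside the margin; without the 0.7 kcal/mol of the rule the gap is 0.5 kcal/mol.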